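`Br[C:6]([CH:4]=[CH2:3])=[CH2:2].CC/[CH:8]=[CH:7]/C=O`

Notes to self on what "the barrier" means for this cycloaddition. Bonds to be made: C3-C8 forms and C2-C7 forms, joining the two ends of `Br[C:6]([CH:4]=[CH2:3])=[CH2:2]` to the alkene carbons of `CC/[CH:8]=[CH:7]/C=O`. Nothing is broken outright. C3-C4 drops to a single bond, C6-C2 drops to a single bond and C8-C7 drops to a single bond, while C4-C6 rises to a double bond. The product `CC[C@H:8]1[CH2:3][CH:4]=[C:6](Br)[CH2:2][C@@H:7]1C=O` is a cyclohexene carrying bromine on C6, the ethyl group on C8 and the aldehyde group on C7. At the transition state the reacting atoms form a ring of six atoms, endo, with the bromodiene s-cis.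

Questions I want answered for this one saddle point. How high is it in bare electronic energy? What does each further kind of energy do to that number? How does the choice of standard state enter?

The convention comes before any value: what follows is electronic energy at ωB97M-V/def2-TZVP on geometries from B3LYP-D3(BJ)/def2-SVP in the gas phase wherever nothing else is named, with each barrier counted from the separated molecules. For the climb itself the calculation finds a barrier of 19.4 kcal/mol in electronic energy above the separated molecules at ωB97M-V/def2-TZVP//B3LYP-D3(BJ)/def2-SVP in the gas phase. That is the plain starting number; everything below refers to the same geometry and the same two separated partners.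

Next kind: zero-point energy. Here going from electronic energy to electronic energy with zero-point energy at B3LYP-D3(BJ)/def2-SVP in the gas phase raises the barrier, counted from the separated molecules, by 1.8 kcal/mol. The result is a barrier of 21.2 kcal/mol in electronic energy with zero-point energy above the separated molecules at ωB97M-V/def2-TZVP//B3LYP-D3(BJ)/def2-SVP in the gas phase. With the thermal terms included, the computed value is a barrier of 20.4 kcal/mol in enthalpy above the separated molecules at ωB97M-V/def2-TZVP//B3LYP-D3(BJ)/def2-SVP in the gas phase.

Now free energy, where two molecules become one saddle point. In the harmonic treatment, going from electronic energy to free energy (harmonic, 1 atm) at B3LYP-D3(BJ)/def2-SVP in the gas phase raises the barrier, counted from the separated molecules, by 15.3 kcal/mol. This leaves a barrier of 34.7 kcal/mol in free energy (harmonic, 1 atm) above the separated molecules at ωB97M-V/def2-TZVP//B3LYP-D3(BJ)/def2-SVP in the gas phase.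

Then the standard state. A free energy meant for a dissolved species refers each species to a concentration of one mole per litre, whereas the gas convention refers it to a pressure of one atmosphere. On the molar reference, going from electronic energy to free energy (harmonic, 1 M) at B3LYP-D3(BJ)/def2-SVP in the gas phase raises the barrier, counted from the separated molecules, by 13.4 kcal/mol. The saddle point then stands at a barrier of 32.8 kcal/mol in free energy (harmonic, 1 M) above the separated molecules at ωB97M-V/def2-TZVP//B3LYP-D3(BJ)/def2-SVP in the gas phase.

What happens when the soft vibrations are handled after Grimme? On the molar reference the same saddle point shows a barrier of 33.5 kcal/mol in free energy (low modes after Grimme, 1 M) above the separated molecules at ωB97M-V/def2-TZVP//B3LYP-D3(BJ)/def2-SVP in the gas phase. Back on the atmosphere reference, going from electronic energy to free energy (low modes after Grimme, 1 atm) at B3LYP-D3(BJ)/def2-SVP in the gas phase raises the barrier, counted from the separated molecules, by 16.0 kcal/mol. Whenever I quote this reaction I must say which of these numbers I mean, and the one to carry with that treatment is a barrier of 35.4 kcal/mol in free energy (low modes after Grimme, 1 atm) above the separated molecules at ωB97M-V/def2-TZVP//B3LYP-D3(BJ)/def2-SVP in the gas phase.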